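`C/[CH:6]=[CH:4]/[CH:2]=[CH2:1].FC[CH:7]=[O:5]`

Study notes, one swapped group. What stays the same in both reactions: the diene `C/[CH:6]=[CH:4]/[CH:2]=[CH2:1]`, with its methyl group on C6, and the aldehyde carbon C7 with its oxygen O5. The fluoro member pairs the diene with `FC[CH:7]=[O:5]`, and the reaction as drawn is `C/[CH:6]=[CH:4]/[CH:2]=[CH2:1].FC[CH:7]=[O:5]>>C[C@H:6]1[CH:4]=[CH:2][CH2:1][C@@H:7](CF)[O:5]1`. The ethoxy member pairs it with `CCOC[CH:7]=[O:5]`.

Reading the drawings: two bonds form in each case, C1-C7 and C6-O5. C1-C2 drops to a single bond, C4-C6 drops to a single bond, C7-O5 drops to a single bond, and C2-C4 rises to a double bond. The product is a six-membered ring holding O5.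

What changes is one group: fluorine in one member, ethoxy in the other. It stands on the methylene carbon bonded to C7. That methylene carbon gains no bond itself, but its neighbour C7 does. Open questions: how high is each barrier, how far has each new bond come at the transition state, what charge sits on the reacting atoms, and where does each step end?

Convention for these notes: unless the sentence names something else, read every energy as electronic energy at ωB97M-V/def2-TZVP on geometries from B3LYP-D3(BJ)/def2-SVP in the gas phase and every barrier as measured from the separated molecules. Now the barrier: from the fluoro member to the ethoxy member the barrier in electronic energy above the separated molecules at ωB97M-V/def2-TZVP//B3LYP-D3(BJ)/def2-SVP in the gas phase goes up by 2.2 kcal/mol, from 19.0 kcal/mol to 21.2 kcal/mol.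

On to the two transition states. For the fluoro member the reacting atoms form a ring of six atoms, endo; for the ethoxy member, a ring of six atoms, endo. Definitions for what comes next: by bond order is meant the Wiberg bond order in the IAO basis, by charge the IAO charge, at B3LYP-D3(BJ)/def2-SVP. The group's carbon stands on C7, so the bond to ask about is C1-C7, and then C6-O5 at the far end of the ring. How far have these two bonds come, what do C1, C6, C7 and O5 carry, and how evenly do the bonds change? Set side by side, the two members are about the same in the mean share of their change in bond order that the two forming bonds have made, the charge on C1, the charge on C6, the charge on C7, the charge on O5 and the synchronicity, all at the transition state.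

Now the end of the path, with the ring closed in both cases: the reaction energy in electronic energy between the separate, relaxed molecules of the two sides at ωB97M-V/def2-TZVP//B3LYP-D3(BJ)/def2-SVP in the gas phase for the ethoxy member, -29.4 kcal/mol, is higher than that for the fluoro member, -31.1 kcal/mol.

One check remains, the barriers at the geometry's own level: the barrier in electronic energy above the separated molecules at B3LYP-D3(BJ)/def2-SVP in the gas phase for the fluoro member, 13.4 kcal/mol, is lower than that for the ethoxy member, 15.5 kcal/mol.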